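Which bonds have to be made and broken in `Fc1ccc([N:1]=[N+:7]=[N-:8])cc1.COC[C:4]#[CH:5]>>COC[c:4]1[n:8][n:7][n:1](-c2ccc(F)cc2)[cH:5]1`? Two bonds form, N1-C5 and N8-C4, and they close a five-membered ring of N1, N7, N8, C4 and C5. No bond is drawn as breaking outright. N1 carries the aryl ring with its fluorine, and N8 is the far end of the azide. C5 is the terminal carbon of the alkyne, and C4 carries the methoxymethyl group. As drawn, from left to right, this step is a 1,3-dipolar cycloaddition of an azide to an alkyne.

What has to be known before any barrier is quoted? The origin of the structures comes at the start. The saddle point and the minima on both sides were optimised at B3LYP-D3(BJ)/def2-SVP, and every other level here is a single point on those geometries. Two questions stay open. How high is the barrier at each level? How far does each value lie from the one at the geometry's own level?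

Unless the sentence names something else, read every energy as electronic energy at B3LYP-D3(BJ)/def2-SVP in the gas phase and every barrier as measured from the separated molecules.

At the geometry's own level, the calculation arrives at a barrier of 12.9 kcal/mol at B3LYP-D3(BJ)/def2-SVP in the gas phase, in electronic energy, above the separated molecules. A sceptic asks next what the single points say. The first of them yields a barrier of 18.1 kcal/mol at B3LYP/def2-SVP//B3LYP-D3(BJ)/def2-SVP in the gas phase, in electronic energy, above the separated molecules. Then comes a pair that shares a name and differs in basis set, and its first member brings a barrier of 18.8 kcal/mol at M06-2X/6-311+G(d,p)//B3LYP-D3(BJ)/def2-SVP in the gas phase, in electronic energy, above the separated molecules. Its second member brings a barrier of 21.3 kcal/mol at M06-2X/def2-TZVP//B3LYP-D3(BJ)/def2-SVP in the gas phase, in electronic energy, above the separated molecules. Two levels remain, and one of them yields a barrier of 18.7 kcal/mol at ωB97M-V/def2-TZVP//B3LYP-D3(BJ)/def2-SVP in the gas phase, in electronic energy, above the separated molecules. The remaining one yields a barrier of 17.1 kcal/mol at ωB97X-D/def2-SVP//B3LYP-D3(BJ)/def2-SVP in the gas phase, in electronic energy, above the separated molecules.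

The two ends of the step need their own answer: how do the two sides lie against each other? The geometry's own level brings a reaction energy of -72.9 kcal/mol at B3LYP-D3(BJ)/def2-SVP in the gas phase, in electronic energy, between the separate, relaxed molecules of the two sides. Taken in the same order, the single points begin with a reaction energy of -67.1 kcal/mol at B3LYP/def2-SVP//B3LYP-D3(BJ)/def2-SVP in the gas phase, in electronic energy, between the separate, relaxed molecules of the two sides. The pair sharing a name brings a reaction energy of -72.3 kcal/mol at M06-2X/6-311+G(d,p)//B3LYP-D3(BJ)/def2-SVP in the gas phase, in electronic energy, between the separate, relaxed molecules of the two sides. Its second member brings a reaction energy of -69.8 kcal/mol at M06-2X/def2-TZVP//B3LYP-D3(BJ)/def2-SVP in the gas phase, in electronic energy, between the separate, relaxed molecules of the two sides. The calculation then arrives at a reaction energy of -73.3 kcal/mol at ωB97M-V/def2-TZVP//B3LYP-D3(BJ)/def2-SVP in the gas phase, in electronic energy, between the separate, relaxed molecules of the two sides. The remaining level yields a reaction energy of -79.8 kcal/mol at ωB97X-D/def2-SVP//B3LYP-D3(BJ)/def2-SVP in the gas phase, in electronic energy, between the separate, relaxed molecules of the two sides.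

Now the second question, level by level, in the same order. For the first single point, going from B3LYP-D3(BJ)/def2-SVP to B3LYP/def2-SVP//B3LYP-D3(BJ)/def2-SVP, in electronic energy in the gas phase, raises the barrier, counted from the separated molecules, by 5.2 kcal/mol. For the pair, going from B3LYP-D3(BJ)/def2-SVP to M06-2X/6-311+G(d,p)//B3LYP-D3(BJ)/def2-SVP, in electronic energy in the gas phase, raises the barrier, counted from the separated molecules, by 5.9 kcal/mol. With the other basis set, going from B3LYP-D3(BJ)/def2-SVP to M06-2X/def2-TZVP//B3LYP-D3(BJ)/def2-SVP, in electronic energy in the gas phase, raises the barrier, counted from the separated molecules, by 8.4 kcal/mol. Of the two levels left, going from B3LYP-D3(BJ)/def2-SVP to ωB97M-V/def2-TZVP//B3LYP-D3(BJ)/def2-SVP, in electronic energy in the gas phase, raises the barrier, counted from the separated molecules, by 5.8 kcal/mol. Finally, going from B3LYP-D3(BJ)/def2-SVP to ωB97X-D/def2-SVP//B3LYP-D3(BJ)/def2-SVP, in electronic energy in the gas phase, raises the barrier, counted from the separated molecules, by 4.2 kcal/mol.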